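Both reactions start from the diazo partner `CC[CH:1]=[N+:6]=[N-:9]`, in which C1 carries an ethyl group, N6 is the central nitrogen and N9 the terminal one. The alkyne partner is `[CH:7]#[C:3]C1OCCO1` in one member and `[CH:7]#[C:3]c1ncco1` in the other. In each alkyne C7 carries hydrogen and C3 carries the group that varies, a 1,3-dioxolan-2-yl ring or an oxazol-2-yl ring. As drawn, the first member is `CC[CH:1]=[N+:6]=[N-:9].C1COC([C:3]#[CH:7])O1>>CC[C@H:1]1[N:6]=[N:9][C:3](C2OCCO2)=[CH:7]1` and the second is `CC[CH:1]=[N+:6]=[N-:9].c1coc([C:3]#[CH:7])n1>>CC[C@@H:1]1[N:6]=[N:9][C:3](c2ncco2)=[CH:7]1`. C1-C7 and N9-C3 form, closing a ring of five atoms. The triple bond C7-C3 drops to a double bond, and C1-N6 drops to a single bond. The varied group therefore stands directly on an atom that gains a bond.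

What should the exchange of one ring for the other do to the barrier? From the structures one would expect the filled orbital of the diazo partner to feed the empty orbital of the alkyne, and anything lowering that empty orbital should help. The forecaster reasoned that a saturated acetal carbon on C3 would have no pi system to conjugate with the triple bond. The forecaster argued that the oxazol-2-yl ring would conjugate with the alkyne and would delocalise negative charge arriving at C3. The forecaster concluded that the oxazol-2-yl member would have the lower barrier, and it guessed a size for the gap.

Throughout, the level is ωB97M-V/def2-TZVP//B3LYP-D3(BJ)/def2-SVP in the gas phase, the energies are given in electronic energy and a barrier is counted from the complex of the two partners, unless something else is named. On the direction, the blind forecast that the oxazol-2-yl member would have the lower barrier holds: the barrier in electronic energy above the complex of the two partners at ωB97M-V/def2-TZVP//B3LYP-D3(BJ)/def2-SVP in the gas phase for the oxazol-2-yl member, 15.0 kcal/mol, is lower than that for the 1,3-dioxolan-2-yl member, 16.3 kcal/mol. The blind forecast of 3.0 kcal/mol for the gap by which the oxazol-2-yl member would lie below the other, both barriers taken in electronic energy above the complex of the two partners at ωB97M-V/def2-TZVP//B3LYP-D3(BJ)/def2-SVP in the gas phase, came out 1.7 kcal/mol too large, which counts as a hit. In the calculation, the barrier in electronic energy above the complex of the two partners at ωB97M-V/def2-TZVP//B3LYP-D3(BJ)/def2-SVP in the gas phase of the 1,3-dioxolan-2-yl member lies 1.3 kcal/mol above that of the oxazol-2-yl member.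

Each transition state has its reacting atoms in a ring of five. The group that was changed stands on C3. The next bond to ask about is N9-C3, which closes onto that atom. In the optimised structures, N9-C3 at the transition state of the oxazol-2-yl member, 2.54 Å, is longer than that bond at the transition state of the 1,3-dioxolan-2-yl member, 2.38 Å. The other new bond joins C1 to C7, the alkyne carbon that carries hydrogen. There, C1-C7 at the transition state of the oxazol-2-yl member, 2.16 Å, is shorter than that bond at the transition state of the 1,3-dioxolan-2-yl member, 2.24 Å.

What of the progress of the bonds? Here by bond order is meant the Wiberg bond order in the IAO basis, at B3LYP-D3(BJ)/def2-SVP. The mean share of their change in bond order that the two forming bonds have made at the transition state of the oxazol-2-yl member, 24%, and that at the transition state of the 1,3-dioxolan-2-yl member, 25%, are about the same. Within the oxazol-2-yl member, at the transition state of the oxazol-2-yl member, C1-C7 is further along than N9-C3. For the evenness of the bond changes, the synchronicity at the transition state of the 1,3-dioxolan-2-yl member, 0.82, is larger than that at the transition state of the oxazol-2-yl member, 0.66. As to the place on the path, the transition state is early in both members. The step ends at the ring products `CC[C@@H]1C=C(C2OCCO2)N=N1` and `CC[C@H]1C=C(c2ncco2)N=N1`. For these ends of the path, the reaction energy in electronic energy between the minima at the two ends of the path at ωB97M-V/def2-TZVP//B3LYP-D3(BJ)/def2-SVP in the gas phase for the oxazol-2-yl member, -57.9 kcal/mol, and that for the 1,3-dioxolan-2-yl member, -57.4 kcal/mol, are about the same.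

Does the N9-C3 distance at the transition state go along with the barrier in this pair?

In this pair the lower barrier in electronic energy above the complex of the two partners at ωB97M-V/def2-TZVP//B3LYP-D3(BJ)/def2-SVP in the gas phase goes with the longer N9-C3 distance at the transition state.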